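`C1CC[C:9]([CH:5]=[O:3])=[C:1]([CH3:4])C1>>C1CC/[C:9](=[CH:5]/[OH:3])[C:1](=[CH2:4])C1`

`C1CC[C:9]([C:5](C2OCCO2)=[O:3])=[C:1]([CH3:4])C1>>C1CC/[C:9](=[C:5](\C2OCCO2)[OH:3])[C:1](=[CH2:4])C1`

The two reactions drawn here belong to one class: read from left to right, each is a [1,5] sigmatropic shift of hydrogen from a methyl group, cis to the carbonyl group, to the oxygen of an enone or enal, giving a dienol.

Both the hydrogen member and the 1,3-dioxolan-2-yl member start from a six-membered carbocycle that holds one double bond. That double bond joins C1 and C9. C1 carries the methyl group, whose carbon is C4 and which bears the migrating hydrogen H4; C9 carries the carbonyl group, with carbon C5 and oxygen O3. In both reactions the H4-O3 bond forms and H4-C4 breaks. As drawn, C4-C1 rises to a double bond, C1-C9 drops to a single bond, C9-C5 rises to a double bond and C5-O3 drops to a single bond. The one change lies on C5, itself a reacting atom, bonded to both O3 and C9. In the hydrogen member C5 carries hydrogen, and the reactant is an enal; in the 1,3-dioxolan-2-yl member C5 carries the 1,3-dioxolan-2-yl group, and the reactant is an enone. This group is a five-membered ring of three carbons and two oxygens, attached through the carbon between the two oxygens. Each product is a dienol: C1 carries a methylene group, and C9 is double-bonded to C5, which holds the hydroxyl group made of O3 and the former H4.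

The two barriers have the same kind of zero: the reactant at its lowest located minimum; electronic energy and the level B3LYP-D3(BJ)/def2-SVP apply to every barrier here; no structure is optimised anew in the solvent model: the geometries are the gas-phase ones; gaps of 1.0 kcal/mol or less are left uncalled.

In the gas phase, the hydrogen member has a barrier of 30.2 kcal/mol and the 1,3-dioxolan-2-yl member one of 29.5 kcal/mol; at 0.7 kcal/mol apart the two are too close to call.

In a conductor-like polarizable continuum model of toluene the calculation gives 31.2 kcal/mol for the hydrogen member and 29.9 kcal/mol for the 1,3-dioxolan-2-yl member; the 1,3-dioxolan-2-yl member's is the lower by 1.3 kcal/mol.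

The hydrogen member's barrier moves by +1.0 kcal/mol from the gas phase to the conductor-like model of toluene, the 1,3-dioxolan-2-yl member's by +0.4 kcal/mol; the 1,3-dioxolan-2-yl member's barrier less the hydrogen member's makes a gap of -0.7 kcal/mol before the change and of -1.3 kcal/mol after, a move of 0.6 kcal/mol.

Taking the counted pairs of the class together, 199 pairs of 138 reactions, a single barrier moves by a median of 0.6 kcal/mol, the gap of a pair by a median of 0.1 kcal/mol, signs left aside; eight of ten gaps stay within 0.3 kcal/mol; taken over the 77 pairs whose gap is called in the gas phase: the same order in the conductor-like model of toluene in 69, the other order in none, too close to call in 8; this pair is one of those counted.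

Turning to a further pair of the class, take the gap in the gas phase as the estimate of the gap in the conductor-like model of toluene, usually to within 0.3 kcal/mol; the barriers themselves move at least twice as far: 0.6 kcal/mol in the median against 0.1 kcal/mol; what is counted is what the change of medium does to a pair's gap, not the error of the continuum model.

This pair's own move of the gap, 0.6 kcal/mol, lies beyond the 0.3 kcal/mol that covers eight cases of ten; too close to call in the gas phase, the pair's order is called in the conductor-like model of toluene: the 1,3-dioxolan-2-yl member has the lower barrier.

How often such an estimate holds was counted on some computed cases of the class; for further cases it may hold less often.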